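`C[C:4](N[C@@H:6](C)[CH:8]=O)=[CH2:1]`

Start with the ring of four atoms in which the bonds change at the saddle point: C1, C4, C6 and C8. Here is the step as drawn: `C[C:4](N[C@@H:6](C)[CH:8]=O)=[CH2:1]>>C[C@:4]1([CH2:1][CH:8]=O)N[C@H:6]1C`. The bonds that change in this step: two carbon-carbon bonds form, a carbon-carbon bond breaks and a carbon-carbon double bond becomes a single bond; the members of its class, steps that start from one molecule, drawn from a public data set and recomputed here, share this pattern. For the class it counts which bonds change and which of them share an atom, nothing else in the molecule; no member has more than 10 non-hydrogen atoms.

What is the reactant? It is an open chain with one nitrogen at its middle. That nitrogen bears one hydrogen and links two carbons, C4 and C6. C4 carries a methyl group and is double-bonded to C1, a methylene end. C6 is a stereocentre: it carries a hydrogen, a methyl group and C8, the carbon of an aldehyde group. Which bonds change, then? At C8, C6-C8 breaks and C8-C1 forms. Between the two carbons on the nitrogen, C6-C4 forms, and C4-C1 drops to a single bond. What is new in the product? You now have a three-membered ring of the nitrogen, C4 and C6. C4, a new stereocentre, bears the methyl group, the nitrogen, C6 and C1. C1, now a methylene group, bears C8, and C6 bears C4 in the place of C8.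

The two barriers told here count from the minimum at the reactant end of the path; in this class one molecule passes through the saddle point; all at B3LYP-D3(BJ)/def2-SVP in the gas phase, the geometries and harmonic frequencies too. Vibrations keep half a quantum each even at absolute zero: the zero-point energy; its change on the way to the saddle point goes into the barrier. With zero-point energy the barrier of this step reads 68.8 kcal/mol, in electronic energy 70.0 kcal/mol: they differ by the correction, -1.2 kcal/mol. Over 257 counted steps of the class: a median correction of -2.0 kcal/mol, -3.1 kcal/mol to -1.3 kcal/mol for four in five; this step's correction lies over that range. With only the electronic barrier of a further step in hand: take off 2.0 kcal/mol, keep 1.1 kcal/mol as margin; at least four of five counted steps lay inside. Here: 68.0 kcal/mol with the median correction, 68.8 kcal/mol by the calculation: 0.8 kcal/mol apart, inside the margin; the margin is the longer of that range's two sides from the median, so a step beyond the end nearer the median can still lie inside it.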